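`CS[C@]1(C)C[C@H:2]2[C:7](=O)[O:6][C@@H:4]1[CH:9]=[CH:8]2>>O=[C:7]=[O:6].CS[C@]1(C)C[CH:2]=[CH:8][CH:9]=[CH:4]1`

`CC1(C)C[C@H:2]2[C:7](=O)[O:6][C@@H:4]1[CH:9]=[CH:8]2>>O=[C:7]=[O:6].CC1(C)C[CH:2]=[CH:8][CH:9]=[CH:4]1`

The two reactions shown share their class: either one, taken from left to right as drawn, is a retro-Diels-Alder loss of carbon dioxide from the bicyclic adduct of a 2-pyrone and an alkene.

In both reactions the left-hand side is one bicyclic lactone, and the right-hand side is two molecules: carbon dioxide and a cyclohexadiene. In the lactone, C2 and C4 are the bridgeheads. One bridge runs through the carbonyl carbon C7 and the ring oxygen O6, and a second runs through the alkene carbons C8 and C9. The third bridge consists of two unlabelled carbons: a methylene carbon on C2 and a quaternary carbon on C4. On the right-hand side, C2-C7 and C4-O6 are gone. C2-C8 rises to a double bond, C9-C4 rises to a double bond, and C8-C9 drops to a single bond, which gives the diene. O6-C7 rises to a double bond in carbon dioxide, which holds C7 and O6. The one changed group stands on the quaternary carbon: a methylthio group, bound through sulfur, in the methylthio member, and a methyl group in the methyl member. That carbon is bonded to C4 on each side, so the changed group sits next to an atom whose bonds change. The methylene carbon separates the quaternary carbon from C2.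

The same structures, optimised at B3LYP-D3(BJ)/def2-SVP, are used for both kinds of energy, and the harmonic frequencies come from that level; what is compared throughout is the reaction energy at B3LYP-D3(BJ)/def2-SVP in the gas phase; either member's reaction energy is a difference between the separate, relaxed molecules of the two sides: right-hand side less left-hand side; which member has the lower, that is the more negative, reaction energy is said only for differences above 1.0 kcal/mol; in the free energies the temperature is 298.15 K and each molecule is an ideal gas at 1 atm; both reactions split one molecule into two; the entropy gained with the new free motion enters only the free energy, with a minus sign. In electronic energy the reaction energy of the methylthio member is -6.5 kcal/mol and that of the methyl member -3.0 kcal/mol; the two differ by 3.5 kcal/mol, with the methylthio member the lower. The methylthio member has a reaction energy of -21.2 kcal/mol in free energy, the methyl member one of -18.4 kcal/mol: a difference of 2.8 kcal/mol, and the methylthio member lies lower. The difference, the methyl member's reaction energy less the methylthio member's, is what a formal exchange would cost or give: the methyl member's reaction forwards together with the methylthio member's backwards. The step from electronic energy to free energy changes the reaction energy of the methylthio member by -14.7 kcal/mol and that of the methyl member by -15.4 kcal/mol: the difference goes from +3.5 kcal/mol to +2.8 kcal/mol, a change of 0.7 kcal/mol. The count for this class covers 107 pairs built from 109 reactions: the median shift of a reaction energy is 15.3 kcal/mol in size, the median change of a difference 0.3 kcal/mol; eight in ten differences change by 0.8 kcal/mol or less; a lower member can be named in electronic energy in 50 pairs: in free energy the same member is lower in 47, the other in none, and the call is too close in 3; this pair was itself counted for the class. Given a further pair from this class, the difference in electronic energy serves as the estimate in free energy, to within 0.8 kcal/mol eight times out of ten; the ranking is kept in 47 of 50 ranked pairs; for a single reaction energy the median shift is 15.3 kcal/mol: at least twice a difference's 0.3 kcal/mol; what is measured is the change of the kind of energy, not the error of the harmonic treatment. Carried over unchanged, this pair's difference would be off by 0.7 kcal/mol, within the 0.8 kcal/mol allowed; the methylthio member stays the lower member, in electronic energy and in free energy.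

How often such an estimate holds was counted on some computed cases of the class; for further cases it may hold less often.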